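The question: which bonds change in `CO[C@@:9]1(c2ccncc2)[CH:8]=[CH:4][C:5]1=O>>CO/[C:9](c1ccncc1)=[CH:8]/[CH:4]=[C:5]=O`, how high is the barrier, and where on the path does the transition state lie?

The reactant holds a four-membered ring. Within that ring, C9 carries two groups and no hydrogen: a methoxy group and a pyridine ring attached through the carbon opposite its nitrogen. Next to C9 stands C5, the carbonyl carbon. The other two ring atoms, C4 and C8, are joined by the double bond and carry one hydrogen each, with C8 attached to C9 and C4 attached to C5.

On the product side the ring is gone. The atoms now form an open chain running C9, C8, C4, C5, and the chain ends at the carbonyl oxygen. C9 keeps both of its groups, and the methoxy group and the pyridine ring are drawn with the same bonds on both sides.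

Setting the two sides against each other gives the list of changes. C5-C9 breaks. C8-C9 rises to a double bond, and C4-C8 drops to a single bond. C5-C4 rises to a double bond, so C5 ends up with double bonds to both C4 and its oxygen. One bond breaks, none forms, and three change their order.

The step drawn here, read from left to right, is an electrocyclic ring opening of a cyclobutenone to a vinylketene.

What the drawings leave open can be put as questions. In how many stages do these bonds change? Where along the path is C5-C9 halfway through its change? Where does the transition state come, and how high does it stand?

Energies are given in electronic energy at B3LYP-D3(BJ)/def2-SVP in the gas phase, unless something else is named, and a barrier is counted from the minimum at the reactant end of the path. The charges are IAO charges and the bond orders are of Wiberg's kind, in the IAO basis.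

The bond to look at is the one that breaks, C5-C9, and the reactant end of the path is the place to begin: at 5% of the stretch of the path in which the bonds change the electronic energy at B3LYP-D3(BJ)/def2-SVP in the gas phase is 3.9 kcal/mol above the minimum at the reactant end of the path, with C5-C9 at 1.68 Å (bond order 0.79).

Next comes the shape of the whole change. Along the path the bonds change in one stage. For the breaking bond C5-C9, the calculation finds that C5-C9 reaches half of its change at 57% of the stretch of the path in which the bonds change.

The top of the climb is the next thing to locate. The transition state comes at 64% of that stretch, and judged by how far the bond changes have come, the transition state is late. The step has a barrier of 19.8 kcal/mol in electronic energy above the minimum at the reactant end of the path at B3LYP-D3(BJ)/def2-SVP in the gas phase, and beside it stands a barrier of 25.0 kcal/mol in electronic energy above the minimum at the reactant end of the path at ωB97M-V/def2-TZVP//B3LYP-D3(BJ)/def2-SVP in the gas phase.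

On the far side of the transition state, what is left of the bond between C5 and C9? Here, at 75% of the stretch of the path in which the bonds change the electronic energy at B3LYP-D3(BJ)/def2-SVP in the gas phase is 18.2 kcal/mol above the minimum at the reactant end of the path, with C5-C9 at 2.25 Å (bond order 0.23).

The point at 75% of that stretch is not the path's end: its energy stands 27.8 kcal/mol above the minimum at the product end of the path.

The step has a reaction energy of -9.6 kcal/mol in electronic energy between the minima at the two ends of the path at B3LYP-D3(BJ)/def2-SVP in the gas phase.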